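`CNC(=O)[C@@H]1C[C@H:8]2[C:4](=O)[O:6][C@@H:2]1[CH:1]=[CH:9]2`

C8-C4 and C2-O6 are the two bonds we put on the board: `CNC(=O)[C@@H]1C[C@H:8]2[C:4](=O)[O:6][C@@H:2]1[CH:1]=[CH:9]2>>O=[C:4]=[O:6].CNC(=O)[C@@H]1C[CH:8]=[CH:9][CH:1]=[CH:2]1`. Both break, and the drawing has no bond that forms. As drawn, from left to right, this step is a retro-Diels-Alder loss of carbon dioxide from the bicyclic adduct of a 2-pyrone and an alkene.

Let us read the right-hand side slowly. C4 leaves with O6 and its carbonyl oxygen as carbon dioxide, and O6-C4 rises to a double bond. What remains is a six-membered carbon ring, its amide group on the carbon bonded to C2. In that ring C8-C9 rises to a double bond, C1-C2 rises to a double bond, and C9-C1 drops to a single bond.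

What do we want to know about this step? How high is the saddle point between the bicyclic reactant and these two molecules? Where does the reaction energy come out? And how far do those two numbers differ from one level to the next?

The saddle point and the minima on both sides are optimised at B3LYP-D3(BJ)/def2-SVP, and every other level we write up is a single point on those geometries. Read every energy as electronic energy at B3LYP-D3(BJ)/def2-SVP in the gas phase unless the sentence names something else, and every barrier as measured from the reactant at its lowest located minimum. The calculation gives a barrier of 31.7 kcal/mol in electronic energy above the reactant at its lowest located minimum at B3LYP-D3(BJ)/def2-SVP in the gas phase. For the two sides we write down a reaction energy in electronic energy between the separate, relaxed molecules of the two sides at B3LYP-D3(BJ)/def2-SVP in the gas phase that comes to -4.4 kcal/mol.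

Now we keep those geometries and go through the other levels, one line each. We start with B3LYP/6-31G(d), which has a barrier of 30.9 kcal/mol in electronic energy above the reactant at its lowest located minimum at B3LYP/6-31G(d)//B3LYP-D3(BJ)/def2-SVP in the gas phase and a reaction energy in electronic energy between the separate, relaxed molecules of the two sides at B3LYP/6-31G(d)//B3LYP-D3(BJ)/def2-SVP in the gas phase that comes to -8.2 kcal/mol. In electronic energy in the gas phase, the change from B3LYP-D3(BJ)/def2-SVP to B3LYP/6-31G(d)//B3LYP-D3(BJ)/def2-SVP moves the barrier, counted from the reactant at its lowest located minimum, by 0.8 kcal/mol, which counts as about the same.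

The next line of the board belongs to PBE0-D3(BJ)/def2-SVP, with a barrier of 36.9 kcal/mol in electronic energy above the reactant at its lowest located minimum at PBE0-D3(BJ)/def2-SVP//B3LYP-D3(BJ)/def2-SVP in the gas phase and a reaction energy in electronic energy between the separate, relaxed molecules of the two sides at PBE0-D3(BJ)/def2-SVP//B3LYP-D3(BJ)/def2-SVP in the gas phase that comes to 2.5 kcal/mol. In electronic energy in the gas phase, the change from B3LYP-D3(BJ)/def2-SVP to PBE0-D3(BJ)/def2-SVP//B3LYP-D3(BJ)/def2-SVP raises the barrier, counted from the reactant at its lowest located minimum, by 5.2 kcal/mol.

Then comes M06-2X/6-31G(d), where the calculation has a barrier of 41.2 kcal/mol in electronic energy above the reactant at its lowest located minimum at M06-2X/6-31G(d)//B3LYP-D3(BJ)/def2-SVP in the gas phase and a reaction energy in electronic energy between the separate, relaxed molecules of the two sides at M06-2X/6-31G(d)//B3LYP-D3(BJ)/def2-SVP in the gas phase that comes to 2.2 kcal/mol. In electronic energy in the gas phase, the change from B3LYP-D3(BJ)/def2-SVP to M06-2X/6-31G(d)//B3LYP-D3(BJ)/def2-SVP raises the barrier, counted from the reactant at its lowest located minimum, by 9.5 kcal/mol.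

We turn to ωB97X-D/def2-SVP and write down a barrier of 39.1 kcal/mol in electronic energy above the reactant at its lowest located minimum at ωB97X-D/def2-SVP//B3LYP-D3(BJ)/def2-SVP in the gas phase and a reaction energy in electronic energy between the separate, relaxed molecules of the two sides at ωB97X-D/def2-SVP//B3LYP-D3(BJ)/def2-SVP in the gas phase that comes to -1.2 kcal/mol. In electronic energy in the gas phase, the change from B3LYP-D3(BJ)/def2-SVP to ωB97X-D/def2-SVP//B3LYP-D3(BJ)/def2-SVP raises the barrier, counted from the reactant at its lowest located minimum, by 7.4 kcal/mol.

The bottom line of the board is ωB97M-V/def2-TZVP, and there we have a barrier of 38.7 kcal/mol in electronic energy above the reactant at its lowest located minimum at ωB97M-V/def2-TZVP//B3LYP-D3(BJ)/def2-SVP in the gas phase and a reaction energy in electronic energy between the separate, relaxed molecules of the two sides at ωB97M-V/def2-TZVP//B3LYP-D3(BJ)/def2-SVP in the gas phase that comes to -3.1 kcal/mol. In electronic energy in the gas phase, the change from B3LYP-D3(BJ)/def2-SVP to ωB97M-V/def2-TZVP//B3LYP-D3(BJ)/def2-SVP raises the barrier, counted from the reactant at its lowest located minimum, by 7.0 kcal/mol.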